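The forecaster's first thought went to the two sides of the drawn reaction and to the charges on each. The drawn reaction is `C1C(COc2c3nc([nH]c3ccc2)C[N:8](Cc2ccccc2)CCC[CH2:1][Br:9])CCCC1>>[Br-:9].C1[CH2:1][N+:8](Cc2[nH]c3cccc(OCC4CCCCC4)c3n2)(CC1)Cc1ccccc1`. The left side is neutral, and the right side holds a cation and a bromide anion. What happens here is a ring closure in which an amine expels bromide from its own chain.

How high should the barrier be? The forecaster reasoned that a neutral molecule parting into two ions in the gas phase should pay for that separation, with nothing there to shelter the charge. It judged the five-membered closure to be favourable, with a chain able to reach the backside of C1. The forecaster expected C1 to be open to attack as an unhindered primary carbon. It reasoned that bromide should be a good leaving group. The forecaster thought that the benzimidazole N-H hydrogen might swing toward the departing bromide, and that this weak contact should ease the separating charge. The forecaster judged these points as a whole and committed to one figure for the barrier.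

What should the transition state look like? The forecaster pictured a late, charge-separated geometry. It expected Br9-C1 to be stretched well beyond its normal length. It expected C1-N8 to be substantially developed and to stay longer than a finished bond.

Now the calculation. A neural network potential named OrbMol v2 provided the structures and energies. Gas-phase electronic energy is meant, measured from the minimum at the start of the path.

What is the barrier? The reactant faces a 24.5 kcal/mol barrier. The blind forecast of 22.0 kcal/mol for the barrier was 2.5 kcal/mol too low. The path was followed from a single initial conformer.

What does the step cost overall? The calculation yields a 13.1 kcal/mol reaction energy, between the path's two minima, with the products still together as an ion pair.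

What do the two changing bonds look like at the transition state? The Wiberg bond orders come from GFN2-xTB. The saddle point carries a bond order of 0.52 for Br9-C1 in the transition structure and a bond order of 0.35 for C1-N8.

How long is the bond that breaks? The optimised reactant has Br9-C1 at 1.96 Å at the start of the path, and the saddle point shows Br9-C1 at 2.55 Å at the transition state. The forecast of 2.60 Å for Br9-C1 was 0.05 Å too long.

How long is the bond that forms? The product has C1-N8 at 1.55 Å at the product end of the path, and the saddle point shows C1-N8 measuring 2.00 Å in the transition structure. The forecast of 2.05 Å for C1-N8 lay 0.05 Å too long. The potential aims to copy ωB97M-V with def2-TZVPD. The reaction energy is uphill only because nothing solvates the ions in the gas phase: in a polar solvent such a ring closure runs downhill, to the ammonium salt.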